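Start with what sits on the reacting atoms as drawn. The diene `O=C[C:9]([CH:2]=[CH2:5])=[CH2:6]` carries a formyl group on the inner carbon C9, and C9 is bonded directly to the methylene end C6. The other methylene end, C5, is bonded to C2, which bears a hydrogen. The imine `C/[N:3]=[CH:1]/C1OCCO1` has a methyl group on N3 and a five-membered ring with two oxygens on C1.

Two bonds form, and the partners can line up in two ways. In the para orientation, C5-C1 and C6-N3 form, as in `O=C[C:9]([CH:2]=[CH2:5])=[CH2:6].C/[N:3]=[CH:1]/C1OCCO1>>C[N:3]1[CH2:6][C:9](C=O)=[CH:2][CH2:5][C@@H:1]1C1OCCO1`. In the meta orientation, C6-C1 and C5-N3 form, as in `O=C[C:9]([CH:2]=[CH2:5])=[CH2:6].C/[N:3]=[CH:1]/C1OCCO1>>C[N:3]1[CH2:5][CH:2]=[C:9](C=O)[CH2:6][C@H:1]1C1OCCO1`. On every path, the C2-C9 bond rises to a double bond, while C5-C2, C9-C6 and C1-N3 each drop to a single bond. Each orientation comes in an endo and an exo form, and the two forms end in products drawn with opposite configuration at C1, though these are just mirror images and each path gives both. That makes four paths from the same pair of molecules.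

The forecaster reasoned that the formyl group would pull electron density out of the diene. It reasoned that the lone pair of N3 would be the imine's most nucleophilic site and that C6 would be the diene's most electrophilic site. The forecaster expected that the para orientation would pair these two atoms, and that the meta orientation would mismatch them at a cost in energy. The forecaster judged that the ring on C1 was considerably larger than the methyl group, and it thought that exo should be the cheaper arrangement in both orientations. The forecaster expected that the barriers would rise in the order exo para, endo para, exo meta, endo meta.

Here the level is ωB97M-V/def2-TZVP//B3LYP-D3(BJ)/def2-SVP in the gas phase, energies are told in electronic energy and a barrier is measured from the separated molecules, save where something else is named. The blind forecast that the barriers would rise in the order the exo para path, the endo para path, the exo meta path and the endo meta path holds as far as the calculation tells them apart: in rising order of the barrier in electronic energy above the separated molecules at ωB97M-V/def2-TZVP//B3LYP-D3(BJ)/def2-SVP in the gas phase: the exo para path, 13.4 kcal/mol; the endo para path, 18.5 kcal/mol, and the exo meta path, 18.9 kcal/mol, about the same; the endo meta path, 21.9 kcal/mol.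

How far have the two new bonds come at the transition states? By bond order is meant the Wiberg bond order in the IAO basis, by charge the IAO charge, at B3LYP-D3(BJ)/def2-SVP. The para structures have C5-C1 at 2.79 Å and C6-N3 at 1.92 Å at the transition state of the exo para path, and C5-C1 at 2.37 Å and C6-N3 at 1.99 Å at the transition state of the endo para path. The meta structures have C6-C1 at 2.26 Å and C5-N3 at 2.11 Å at the transition state of the exo meta path, and C6-C1 at 2.12 Å and C5-N3 at 2.20 Å at the transition state of the endo meta path. The transition state is early in all four paths. Within the para pair, at the transition state of the exo para path, C6-N3 is further along than C5-C1, and at the transition state of the endo para path, C6-N3 is further along than C5-C1. For the meta orientation, C5-N3 and C6-C1 are about equally far along at the transition state of the exo meta path.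

Now the two para paths side by side. The exo para path is favoured over the endo para path, of the paths computed: the barrier in electronic energy above the separated molecules at ωB97M-V/def2-TZVP//B3LYP-D3(BJ)/def2-SVP in the gas phase of the exo para path lies 5.1 kcal/mol below that of the endo para path. Across the two orientations, the barrier in electronic energy above the separated molecules at ωB97M-V/def2-TZVP//B3LYP-D3(BJ)/def2-SVP in the gas phase of the exo meta path lies 5.5 kcal/mol above that of the exo para path, and the barrier in electronic energy above the separated molecules at ωB97M-V/def2-TZVP//B3LYP-D3(BJ)/def2-SVP in the gas phase of the endo meta path lies 8.5 kcal/mol above that of the exo para path.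

What about the products themselves? In rising order of the reaction energy in electronic energy between the separate, relaxed molecules of the two sides at ωB97M-V/def2-TZVP//B3LYP-D3(BJ)/def2-SVP in the gas phase: the endo para path, -40.4 kcal/mol, and the exo para path, -40.4 kcal/mol, and the endo meta path, -39.9 kcal/mol, and the exo meta path, -39.9 kcal/mol, about the same.

The last atom to look at is the nitrogen at the transition state. In rising order of the charge on N3 at the transition state: the endo meta path, -0.28 e; the exo meta path, -0.25 e, and the endo para path, -0.24 e, about the same; the exo para path, -0.17 e. Does the barrier go along with the charge on N3?

Among the four paths, in every pair that differs in both, the lower barrier in electronic energy above the separated molecules at ωB97M-V/def2-TZVP//B3LYP-D3(BJ)/def2-SVP in the gas phase goes with the less negative charge on N3 at the transition state.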